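`C[C:4](=[S:2])[O:7][c:3]1ccc(-c2ccco2)cc1`

We have one bond to make, C3-S2, and one to break, C3-O7, and the whole step stands on the board as `C[C:4](=[S:2])[O:7][c:3]1ccc(-c2ccco2)cc1>>C[C:4]([S:2][c:3]1ccc(-c2ccco2)cc1)=[O:7]`. As drawn, from left to right, this step is a 1,3 shift of an aryl group from oxygen to sulfur in O-aryl thiono compounds.

Let us read the drawing slowly. In the reactant, C3 is a carbon of the benzene ring, and a furan ring stands on the ring carbon opposite it. O7 joins C3 to C4, C4 carries a methyl group, and S2 is doubly bonded to C4. In the product, S2 joins C3 to C4, and O7 is the doubly bonded atom. So the bonds at C4 change as well: O7-C4 rises to a double bond and C4-S2 drops to a single bond.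

The saddle point between these two structures and the minima on both sides are optimised at B3LYP-D3(BJ)/def2-SVP, and each of the other levels we take up is a single point on those geometries. How high is the saddle point at each level? What does each level give for the product against the reactant? And how far does each barrier stand from the one at the geometry's own level?

Here the level is B3LYP-D3(BJ)/def2-SVP in the gas phase, energies are told in electronic energy and a barrier is measured from the reactant at its lowest located minimum, save where something else is named. The geometry's own level gives a 41.8 kcal/mol barrier above the reactant at its lowest located minimum, in electronic energy at B3LYP-D3(BJ)/def2-SVP in the gas phase. The first of the single points gives a 47.6 kcal/mol barrier above the reactant at its lowest located minimum, in electronic energy at M06-2X/6-31G(d)//B3LYP-D3(BJ)/def2-SVP in the gas phase. The second single point gives a 44.1 kcal/mol barrier above the reactant at its lowest located minimum, in electronic energy at ωB97X-D/def2-TZVP//B3LYP-D3(BJ)/def2-SVP in the gas phase.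

Now we turn to the other end of the path, the product. At the geometry's own level the calculation arrives at a reaction energy that comes to -11.3 kcal/mol between the reactant and the product, each at its lowest located minimum, in electronic energy at B3LYP-D3(BJ)/def2-SVP in the gas phase. The first single point has a reaction energy that comes to -8.8 kcal/mol between the reactant and the product, each at its lowest located minimum, in electronic energy at M06-2X/6-31G(d)//B3LYP-D3(BJ)/def2-SVP in the gas phase. The second single point has a reaction energy that comes to -13.0 kcal/mol between the reactant and the product, each at its lowest located minimum, in electronic energy at ωB97X-D/def2-TZVP//B3LYP-D3(BJ)/def2-SVP in the gas phase.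

Back to the saddle point, and to the barriers in the same order. Beside the first single point we note that with B3LYP-D3(BJ)/def2-SVP as the reference, M06-2X/6-31G(d)//B3LYP-D3(BJ)/def2-SVP gives a barrier, counted from the reactant at its lowest located minimum, that is 5.8 kcal/mol higher, in electronic energy in the gas phase. Beside the second we note that with B3LYP-D3(BJ)/def2-SVP as the reference, ωB97X-D/def2-TZVP//B3LYP-D3(BJ)/def2-SVP gives a barrier, counted from the reactant at its lowest located minimum, that is 2.3 kcal/mol higher, in electronic energy in the gas phase.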